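`Cl[C:9]#[N+:1][O-:5].O=C1C=C(F)C(=O)[CH:7]=[CH:4]1`

Which bonds do you have to make? C9-C4 and O5-C7, in `Cl[C:9]#[N+:1][O-:5].O=C1C=C(F)C(=O)[CH:7]=[CH:4]1>>O=C1C=C(F)C(=O)[C@@H:7]2[O:5][N:1]=[C:9](Cl)[C@H:4]12`, and none has to break outright. As drawn, from left to right, this step is a 1,3-dipolar cycloaddition of a nitrile oxide to an alkene. What are the partners? On the left stands `Cl[C:9]#[N+:1][O-:5]`: chlorine sits on C9, a triple bond joins C9 to N1, and N1 carries O5, with the formal plus charge on N1 and the formal minus charge on O5. On the right stands `O=C1C=C(F)C(=O)[CH:7]=[CH:4]1`, a benzoquinone: a six-membered ring with two carbonyl groups opposite each other and two carbon-carbon double bonds. One of those double bonds carries a fluorine atom on one of its carbons. The other is C4-C7, with one hydrogen on each of its carbons, and that is the one that reacts. How do you tell C4 from C7? Walk round the ring: C7 is bonded to the carbonyl carbon next to the fluorine-bearing carbon, while C4 is bonded to the other carbonyl carbon. So the carbon end of the nitrile oxide, C9, goes onto C4, and its oxygen end, O5, goes onto C7. What happens to the bonds already there? C9-N1 drops to a double bond and C4-C7 drops to a single bond. At the saddle point the reacting atoms form a ring of five atoms. The product `O=C1C=C(F)C(=O)[C@@H:7]2[O:5][N:1]=[C:9](Cl)[C@H:4]12` has a new five-membered ring fused to the six-membered ring along C4-C7: C9 now bears chlorine, C4 and C7 each bear one hydrogen and are stereocentres as drawn, and the fluorinated double bond and both carbonyl groups stand as they stood. On geometries from B3LYP-D3(BJ)/def2-SVP throughout: electronic energies in the gas phase, with barriers from the complex of the two partners. From the separated molecules this step's barrier at B3LYP-D3(BJ)/def2-SVP reads 0.9 kcal/mol; they first bind to a complex 8.0 kcal/mol below them, and from that complex the barriers here are counted. Keep basis-set superposition in mind: with a double-zeta basis, partners that sit close use each other's basis functions, so the complex and the saddle point both come out a few kcal/mol too low relative to the separated molecules. The barrier of this step: 8.9 kcal/mol at B3LYP-D3(BJ)/def2-SVP; 9.6 kcal/mol at B3LYP-D3(BJ)/def2-TZVP; the move, +0.7 kcal/mol. Of its class 1,474 steps are computed alike: for them that move has a median of +0.7 kcal/mol, and eight of ten lie between +0.1 kcal/mol and +1.2 kcal/mol: this step lies inside that span. What to allow for on a next step of this class computed alike: 0.6 kcal/mol around the barrier at B3LYP-D3(BJ)/def2-SVP with the class's median added, as in eight of ten or more of these steps. For this step too the sum came within the allowance: 9.6 kcal/mol, 0.0 kcal/mol from its barrier at B3LYP-D3(BJ)/def2-TZVP; with nothing added the two barriers lie 0.7 kcal/mol apart; this step is itself among the 1,474 steps counted.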